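`[N-:3]=[N+:4]=[O:7].Fc1cc(F)cc(C[C:6]#[CH:9])c1`

Five atoms make up the ring in which the bonds change: N3, N4 and O7 from one partner, C6 and C9 from the other. The reaction as drawn is `[N-:3]=[N+:4]=[O:7].Fc1cc(F)cc(C[C:6]#[CH:9])c1>>Fc1cc(F)cc(C[c:6]2[o:7][n:4][n:3][cH:9]2)c1`. As drawn, from left to right, this step is a 1,3-dipolar cycloaddition of nitrous oxide to an alkyne.

Here is how I read the drawing, as somebody who makes molecules. The three-atom partner is `[N-:3]=[N+:4]=[O:7]`, a chain with N3 at one end, N4 in the middle and O7 at the other end. The other partner is `[CH:9]#[C:6]Cc1cc(F)cc(F)c1`, a terminal alkyne: C9 carries the hydrogen, and C6 carries a methylene group that links it to a benzene ring with two fluorines. Both fluorines stand meta to that methylene group. No bond of the benzene ring changes in the drawing, and the fluorines and the methylene group stay where they are.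

Two bonds form, O7-C6 and N3-C9. The drawn product is a five-membered ring of O7, N4, N3, C9 and C6, with the methylene group on C6 and the hydrogen on C9. In that ring O7 keeps its link to N4, N4 keeps its link to N3, and C6 stays joined to C9. A chemist planning this wants the height of the pass and its place on the way.

The level here is B3LYP-D3(BJ)/def2-SVP in the gas phase and the kind of energy electronic energy, save where another is named; a barrier is measured from the complex of the two partners. By bond order is meant the Wiberg bond order in the IAO basis, by charge the IAO charge.

The pairs to watch are O7 with C6 and N3 with C9. The point at 2% of the stretch of the path in which the bonds change has an electronic energy at B3LYP-D3(BJ)/def2-SVP in the gas phase of 16.8 kcal/mol above the complex of the two partners, with 2.44 Å for O7-C6 (bond order 0.06), 2.37 Å for N3-C9 (0.08).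

Where does the transition state lie? The transition state lies at 33% of the stretch of the path in which the bonds change. How high is the pass? The calculation gives a barrier of 27.5 kcal/mol above the complex of the two partners, in electronic energy at B3LYP-D3(BJ)/def2-SVP in the gas phase, and beside it stands a barrier of 31.9 kcal/mol above the complex of the two partners, in electronic energy at ωB97M-V/def2-TZVP//B3LYP-D3(BJ)/def2-SVP in the gas phase. How far have the two forming bonds come at that transition state? The two forming bonds have made 27% of their change in bond order at the transition state, on average: by that measure (under 40% early, over 60% late) it is early; where it lies on the way, in per cent of the stretch, is another measure. The path has a single stage.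

Now the same pairs again, O7 with C6 and N3 with C9, beyond the transition state. The point at 75% of the stretch of the path in which the bonds change has an electronic energy at B3LYP-D3(BJ)/def2-SVP in the gas phase of 5.7 kcal/mol below the complex of the two partners, with 1.74 Å for O7-C6 (bond order 0.78), 1.54 Å for N3-C9 (1.02). The path goes on beyond the point at 75% of that stretch: the energy there is still 34.6 kcal/mol above the minimum at the product end of the path. The whole step has a reaction energy between the minima at the two ends of the path, in electronic energy at B3LYP-D3(BJ)/def2-SVP in the gas phase that comes to -40.3 kcal/mol.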